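On seeing `N(Cc1ccccc1)C(=O)[C@@H]([CH2:2][C@@H:6]([O:3][C:4](C)=[O:8])C)N1CCC(=C(c2ccccc2)c2ccccc2)CC1>>C[C:4]([OH:8])=[O:3].[C@@H](/[CH:2]=[CH:6]/C)(C(=O)NCc1ccccc1)N1CCC(CC1)=C(c1ccccc1)c1ccccc1`, the forecaster thought of a thermal, cyclic process. The reaction is a loss of acetic acid from an acetate. In the reactant O3 is bonded to C4 and to C6, and C6 bears a methyl group. C2 is a methylene bonded to C6 and to a carbon that bears the benzyl amide group. That same carbon bears the nitrogen of a six-membered ring, and the ring carries a diphenylmethylidene group. Between the two sides O8-H2 forms, O3-C6 and C2-H2 break, C6-C2 becomes a double bond, C4-O3 becomes a double bond and C4-O8 becomes single.

The forecaster pictured O8 reaching back for H2 in one concerted act. It expected cleavage of the carbon-oxygen bond to outpace the hydrogen transfer. The forecaster reasoned that the transition state would be polar, with a partial positive charge on C6. The methyl group on C6 should stabilise that charge and lower the barrier. The forecaster mistakenly expected the inductive effects of the amide group and the ring nitrogen to nearly cancel, though both groups withdraw electrons inductively. The benzyl and diphenylmethylidene groups should act as spectators. The cyclic transition state should lose rotational freedom, and loosening of the breaking bond should offset that loss. The forecaster judged that the free energy barrier should lie close to the enthalpic one. At the saddle point O3-C6 should be greatly stretched. H2 should lie somewhat closer to O8 than to C2, since oxygen-hydrogen bonds are short.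

Gas-phase free energy (298 K, 1 atm, low modes after Grimme) is meant, measured from the minimum on the reactant side. Behind both energies and geometries stands a neural network potential, OrbMol v2. The potential approximates ωB97M-V with def2-TZVPD. The electronic energies were corrected by a small network trained on similar steps at the potential's target DFT level. This step carries a 10.0 kcal/mol reaction energy, from start to end of the path, where the products lie together as one complex. The calculation puts its climb at an activation barrier of 44.9 kcal/mol. The blind guess of 43.0 kcal/mol for the barrier proved 1.9 kcal/mol too low. The barrier belongs to one starting conformer.

Now the bonds themselves: bond orders are Wiberg values, computed with GFN2-xTB. The acetate unit and the new double bond show a bond order of 1.41 for C4-O8 at the saddle, a bond order of 1.50 for C4-O3 and a bond order of 1.37 for C6-C2. The three bonds that form or break show a bond order of 0.25 for O3-C6, a bond order of 0.49 for C2-H2 and a bond order of 0.31 for O8-H2.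

For the lengths, the optimised structures have an O3-C6 length of 1.45 Å at the path's start and O3-C6 at 2.11 Å in the transition structure. The guess of 2.15 Å for O3-C6 was 0.04 Å too long. On the carbon side of the hydrogen, the computed geometries give a C2-H2 distance of 1.09 Å in the path's first minimum and C2-H2 at 1.28 Å in the transition state. On the oxygen side stand O8-H2 at 0.98 Å at the path's product end and O8-H2 at 1.37 Å in the transition structure. The guess of 1.28 Å for O8-H2 proved 0.09 Å too short. The guess that H2 would lie closer to O8 than to C2 at the saddle did not hold. Thermal terms come from the potential without the correction.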